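Question: how does the shift that turns `[H]/N=C(/N)OC(=C)C` into `[H]/N=C(/N)CC(C)=O` take place, what does its transition state look like, and how high is the barrier?

Begin with what the drawn structures show. In the reactant `[H]/N=[C:3](/N)[O:9][C:4](C)=[CH2:7]`, C3 bears an imino nitrogen, drawn with a double bond, and an amino group, and its third neighbour is O9. O9 is bonded on its other side to C4, which carries a methyl group and a double bond to the methylene carbon C7. In the product `[H]/N=[C:3](/N)[CH2:7][C:4](C)=[O:9]`, C3 keeps both nitrogen groups and is bonded to C7. C4 keeps its methyl group and has O9 as a ketone oxygen.

Setting the two pictures side by side gives the list of changes. C3-O9 breaks. C3-C7 forms. C4-C7 drops to a single bond, and C4-O9 rises to a double bond. The four reacting atoms C3, O9, C4 and C7 make up a ring of four atoms at the transition state, and the product side is one molecule.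

What would one expect from the structures alone? The forecaster reasoned that a shift within a ring of four atoms would suffer from poor orbital overlap and should therefore be costly. It reasoned that C3 could carry positive charge well, since two nitrogen atoms flank it, and that the unit of O9, C4 and C7 could take up negative charge. The forecaster pictured a polar transition state, and it thought that this polar character would bring the barrier down from that of a pure hydrocarbon shift. It expected the barrier to remain high all the same, since no solvent would support the separated charges. The forecaster argued that loosening of the bond between C3 and O9 would be what creates the helpful charge separation. It therefore expected the breaking bond to be clearly stretched and further along than the forming bond, which should still be long.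

Now the geometry of the saddle point. The calculation gives 2.04 Å for C3-O9 and 2.29 Å for C3-C7 at the transition state. On the breaking bond: the forecast of 1.90 Å for C3-O9 was 0.14 Å too short, which counts as a hit. On the forming bond: the forecast of 2.20 Å for C3-C7 was 0.09 Å too short, which counts as a hit.

How far has each bond come? A word on terms: by bond order is meant the Wiberg bond order in the IAO basis, by charge the IAO charge, at B3LYP-D3(BJ)/def2-SVP on the data set's geometries. The calculation gives a bond order of 0.30 for C3-O9 at the transition state and a bond order of 0.28 for C3-C7. As shares of the whole change, C3-O9 has made 69% of its change in bond order, and C3-C7 has made 29% of its change in bond order. On the two changing bonds: the blind forecast that C3-O9 would be further along than C3-C7 at the transition state holds: C3-O9 is further along than C3-C7 at the transition state. The two bonds inside the three-atom unit show a bond order of 1.36 for C4-C7 at the transition state and a bond order of 1.46 for C4-O9. Where does the charge sit? The calculation puts 0.39 e on C3, -0.52 e on C7 and -0.48 e on O9. On the average of the pair, the two forming and breaking bonds have made 49% of their change in bond order on average, and the transition state is central.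

Only now the energies. By convention, energies are given in electronic energy at B3LYP-D3/TZVP in the gas phase, unless something else is named, and a barrier is counted from the reactant as the data set optimised it on its own. The RGD1 data set gives the energies, at B3LYP-D3/TZVP; ours, on the set's geometries, are the bond orders and charges, at B3LYP-D3(BJ)/def2-SVP; the set assigned the saddle point to this reaction with a trained classifier, and it reports no path followed from it at a DFT level. The data set lists this step in the opposite direction: the side told here as the reactant is the one that it lists as the product, and the barrier told here is counted from the data set's own energies of the saddle point and of that side.

How high is the climb? The calculation gives a barrier in electronic energy at B3LYP-D3/TZVP in the gas phase (above the reactant as the data set optimised it on its own) that comes to 54.7 kcal/mol. On the barrier: the blind forecast of 40.0 kcal/mol for the barrier in electronic energy at B3LYP-D3/TZVP in the gas phase (above the reactant as the data set optimised it on its own) was 14.7 kcal/mol too low. How do the two sides compare? The calculation gives a reaction energy of -15.5 kcal/mol in electronic energy at B3LYP-D3/TZVP in the gas phase (between the molecules of the two sides, each as the data set optimised it on its own). For the way back, the calculation gives a reverse barrier of 70.3 kcal/mol in electronic energy at B3LYP-D3/TZVP in the gas phase (above the product as the data set optimised it on its own).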